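Start with the groups, and keep the drawing in front of you: `O=C1CC[N+:7](=[CH2:1])[N-:8]1.C/[CH:2]=[CH:5]/C=O>>C[C@@H:2]1[CH2:1][N:7]2CCC(=O)[N:8]2[C@H:5]1C=O`. Take the left-hand partner. It is a five-membered ring that holds a carbonyl group and two methylene groups. C1 is a methylene end outside that ring, joined by a double bond to N7, the atom with the formal positive charge. Its neighbour N8 carries the formal negative charge, and N8 is bonded to the carbon of the carbonyl group. Now the right-hand partner. Its double bond runs between C2 and C5. C2 carries a methyl group, and C5 carries a formyl group.

As drawn, from left to right, this step is a 1,3-dipolar cycloaddition of an azomethine imine to an alkene.

You can read off the drawing what has to change. Two bonds form, C1-C2 and N8-C5. C1-N7 drops to a single bond. C2-C5 drops to a single bond. N7 and N8 stay joined, and in the product they belong to both rings. The formyl group stays on C5, and the methyl group stays on C2. The drawing leaves the path itself open, so let us walk it from the reactant end.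

You need two conventions for that walk. The setting, unless another is named: electronic energy, B3LYP-D3(BJ)/def2-SVP, the gas phase, with a barrier measured from the complex of the two partners. Bond orders are Wiberg bond orders in the IAO basis.

Keep your eye on the atoms that meet in pairs. How far apart do C1 and C2 stand on the climb, and N8 and C5? 26% into the stretch of the path in which the bonds change, the electronic energy at B3LYP-D3(BJ)/def2-SVP in the gas phase stands at 9.9 kcal/mol above the complex of the two partners; C1-C2 is 2.28 Å long (bond order 0.23), N8-C5 is 2.50 Å long (0.12).

Where does the transition state lie? The transition state lies at 40% of the stretch of the path in which the bonds change. How high is it? The calculation gives a barrier of 12.4 kcal/mol in electronic energy above the complex of the two partners at B3LYP-D3(BJ)/def2-SVP in the gas phase. Beside it stands a barrier of 16.4 kcal/mol in electronic energy above the complex of the two partners at ωB97M-V/def2-TZVP//B3LYP-D3(BJ)/def2-SVP in the gas phase. The shape of this transition state is exo, with formyl as the reference group, and s-cis.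

How far have the bond changes come there? Judged by how far the bond changes have come at the transition state, 36% on average (under 40% early, over 60% late), the transition state is early; the per cent of the stretch says where it lies on the way, which is another measure. Which of the two new bonds is further along at that saddle point? C1-C2 is further along than N8-C5 at the transition state.

And do the two new bonds change together, or one after the other? Along the path C1-C2 changes before N8-C5. Along the path the bonds change in one stage. At which places on the path is each of them half changed? C1-C2 is half changed at 40% of the stretch of the path in which the bonds change, and N8-C5 is half changed at 67% of that stretch.

Now go on towards the product end, and stay with the same four atoms, C1, C2, N8 and C5. What do you find there? 74% into the stretch of the path in which the bonds change, the electronic energy at B3LYP-D3(BJ)/def2-SVP in the gas phase stands at 2.1 kcal/mol above the complex of the two partners; C1-C2 is 1.60 Å long (bond order 0.90), N8-C5 is 2.00 Å long (0.57). The path goes on beyond the point at 74% of that stretch: the energy there is still 28.9 kcal/mol above the minimum at the product end of the path. The step as a whole comes with a -26.8 kcal/mol reaction energy in electronic energy between the minima at the two ends of the path at B3LYP-D3(BJ)/def2-SVP in the gas phase.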